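`CCC[N+:8](=[CH2:9])[C-:2](C#N)[C:5](C)=[O:3]`

A: C9-O3 has to be made and no bond has to be broken outright in `CCC[N+:8](=[CH2:9])[C-:2](C#N)[C:5](C)=[O:3]>>CCC[N:8]1[CH2:9][O:3][C:5](C)=[C:2]1C#N`.

B: One new bond, then. What happens to the rest of the drawing?

A: N8 carries the positive formal charge and C2 the negative one in the reactant, and the product has no formal charges. C5-O3 drops to a single bond, N8-C9 drops to a single bond, and C2-C5 rises to a double bond. The atoms N8, C9, O3, C5 and C2 make a five-membered ring in the product, with the cyano group on C2 and the propyl group on N8.

B: And what class of step is this?

A: The step drawn here, read from left to right, is a ring closure of an acyl azomethine ylide to a 4-oxazoline.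

B: Where do the structures come from?

A: The saddle point and the minima on both sides were optimised at B3LYP-D3(BJ)/def2-SVP, and each further level is a single point on those structures.

B: Then two questions stay open. How high is the barrier at each level, and how far does each value stand from the value at the level of the geometry?

A: The setting, unless another is named: electronic energy, B3LYP-D3(BJ)/def2-SVP, the gas phase, with a barrier measured from the reactant at its lowest located minimum. For the ring closure the calculation gives a barrier of 8.9 kcal/mol at B3LYP-D3(BJ)/def2-SVP in the gas phase, in electronic energy, above the reactant at its lowest located minimum.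

B: And PBE0-D3(BJ)/def2-SVP on those structures?

A: That single point yields a barrier of 7.6 kcal/mol at PBE0-D3(BJ)/def2-SVP//B3LYP-D3(BJ)/def2-SVP in the gas phase, in electronic energy, above the reactant at its lowest located minimum.

B: And PBE0-D3(BJ)/def2-TZVP?

A: This single point comes to a barrier of 8.0 kcal/mol at PBE0-D3(BJ)/def2-TZVP//B3LYP-D3(BJ)/def2-SVP in the gas phase, in electronic energy, above the reactant at its lowest located minimum.

B: Now the remaining two levels, ωB97M-V/def2-TZVP to begin with.

A: The ring closure has a barrier of 7.5 kcal/mol at ωB97M-V/def2-TZVP//B3LYP-D3(BJ)/def2-SVP in the gas phase, in electronic energy, above the reactant at its lowest located minimum. For the remaining level it has a barrier of 8.2 kcal/mol at ωB97X-D/6-311+G(d,p)//B3LYP-D3(BJ)/def2-SVP in the gas phase, in electronic energy, above the reactant at its lowest located minimum.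

B: Now the other end of the step. What lies between `C=[N+](CCC)[C-](C#N)C(C)=O` and `CCCN1COC(C)=C1C#N`?

A: The level of the geometry assigns the step a -2.2 kcal/mol reaction energy at B3LYP-D3(BJ)/def2-SVP in the gas phase, in electronic energy, between the reactant and the product, each at its lowest located minimum. The single points, in the same order, give a -6.5 kcal/mol reaction energy at PBE0-D3(BJ)/def2-SVP//B3LYP-D3(BJ)/def2-SVP in the gas phase, in electronic energy, between the reactant and the product, each at its lowest located minimum and a -5.7 kcal/mol reaction energy at PBE0-D3(BJ)/def2-TZVP//B3LYP-D3(BJ)/def2-SVP in the gas phase, in electronic energy, between the reactant and the product, each at its lowest located minimum. The third gives a -7.4 kcal/mol reaction energy at ωB97M-V/def2-TZVP//B3LYP-D3(BJ)/def2-SVP in the gas phase, in electronic energy, between the reactant and the product, each at its lowest located minimum, and the fourth gives a -5.8 kcal/mol reaction energy at ωB97X-D/6-311+G(d,p)//B3LYP-D3(BJ)/def2-SVP in the gas phase, in electronic energy, between the reactant and the product, each at its lowest located minimum.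

B: Back to the barrier. How far does each single point stand from the level of the geometry?

A: Take them in the same order. In electronic energy in the gas phase, the change from B3LYP-D3(BJ)/def2-SVP to PBE0-D3(BJ)/def2-SVP//B3LYP-D3(BJ)/def2-SVP lowers the barrier, counted from the reactant at its lowest located minimum, by 1.3 kcal/mol.

B: The second single point?

A: In electronic energy in the gas phase, the change from B3LYP-D3(BJ)/def2-SVP to PBE0-D3(BJ)/def2-TZVP//B3LYP-D3(BJ)/def2-SVP moves the barrier, counted from the reactant at its lowest located minimum, by 0.9 kcal/mol: the two values count as about the same.

B: The third?

A: In electronic energy in the gas phase, the change from B3LYP-D3(BJ)/def2-SVP to ωB97M-V/def2-TZVP//B3LYP-D3(BJ)/def2-SVP lowers the barrier, counted from the reactant at its lowest located minimum, by 1.4 kcal/mol.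

B: And the fourth?

A: In electronic energy in the gas phase, the change from B3LYP-D3(BJ)/def2-SVP to ωB97X-D/6-311+G(d,p)//B3LYP-D3(BJ)/def2-SVP moves the barrier, counted from the reactant at its lowest located minimum, by 0.7 kcal/mol: the two values count as about the same.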